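`[CuH:1]<-1(<-[CH:4](Cc2cc(OC)c(OC(=O)[C@@H]3CCCN3)cc2)=[CH2:2]1)<-[C]1N(c2c(cc(C)cc2C)C)CCN1c1c(C)cc(C)cc1C`

Next to the metal sit the hydride H1 and an alkene held side-on through C4 and C2, as the step shows: `[CuH:1]<-1(<-[CH:4](Cc2cc(OC)c(OC(=O)[C@@H]3CCCN3)cc2)=[CH2:2]1)<-[C]1N(c2c(cc(C)cc2C)C)CCN1c1c(C)cc(C)cc1C>>[Cu:1](<-[C]1N(CCN1c1c(C)cc(C)cc1C)c1c(cc(C)cc1C)C)[CH2:2][CH2:4]Cc1cc(c(cc1)OC(=O)[C@@H]1CCCN1)OC`. The ligands on Cu1 at the start include a dimesityl imidazolidinylidene carbene. C2 is the unsubstituted end of that alkene, and C4 bears a methylene link to an aromatic six-membered ring; that ring carries a methoxy group and an ester of a saturated five-membered nitrogen ring.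

The examiner asks next for the kind of step. As drawn, the step is an insertion of an alkene into a copper-hydrogen bond that leaves copper on the end carbon. The atoms that take part are Cu1, H1, C4 and C2, and the mesityl rings, the methoxy group and the ester stay untouched from start to end. As the drawing has it, C4-H1 forms while Cu1-H1 and Cu1-C4 break. C4-C2 begins as the alkene bond and ends as a single bond, and Cu1-C2 ends as a sigma bond.

The drawing leaves three matters open, and a full answer puts them as questions. Which carbon of the alkene takes H1? Does the hydride reach the alkene before it reaches any other group of the molecule? Which spin state does the complex hold? The drawing set the direction of addition, the calculation did not find it, and the direction with Cu1 on C4 is not told here. No other reactive group of the molecule was examined. The complex was computed as a singlet throughout.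

The origin of the coordinates and energies is OrbMol v2, a neural network potential; it was trained to reproduce ωB97M-V/def2-TZVPD, and a small network, taught at that level on copper hydride insertions that leave copper on the inner carbon and on like steps at other metals, but on none that leave copper on the end carbon, corrected both geometries and energies. With that stated, the answer can turn to the shape along the step, taking the bonds on copper first. Cu1-H1 is 1.58 Å in the first minimum and 1.63 Å at the transition state. Cu1-C4 goes from 2.07 Å in the first minimum to 2.05 Å at the transition state. The bond being made and the alkene bond complete the picture. At the transition state C4-H1 reads 1.57 Å. C4-C2 goes from 1.37 Å in the first minimum to 1.44 Å at the transition state. Bond lengths at the end are left out, as too few were checked.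

The last part of the question concerns the energies. Barriers count from the first minimum, in gas-phase electronic energy. The step has a 16.6 kcal/mol barrier. One initial conformer underlies the barrier. The second minimum sits 13.4 kcal/mol below the first, and the profile gives 30.0 kcal/mol for the reverse step. Zero-point energy is left out of the electronic energies, while a hydrogen moves in this step. The remaining steps of the cycle were left out.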